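`CC(C)O[CH2:3][C:1](=O)[CH:9]=[N+:7]=[N-:5]`

Which groups sit at the reacting atoms? C3 is a methylene carbon that carries an isopropoxy group through its ether oxygen. Its other neighbour is C1, a ketone carbon with a double bond to its oxygen. The remaining partner of C1 is C9, which holds one hydrogen and the diazo unit: C9 has a double bond to N7, and N7 has a double bond to N5, with a formal plus charge on N7 and a formal minus charge on N5. Now you can read the reaction as drawn: `CC(C)O[CH2:3][C:1](=O)[CH:9]=[N+:7]=[N-:5]>>CC(C)O[CH2:3][CH:9]=[C:1]=O.[N:7]#[N:5]`. The step drawn here, read from left to right, is a Wolff rearrangement.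

What has to change between the two sides of the arrow? Count the bonds, and you find two that break: C3-C1, which takes the methylene carbon off the ketone carbon, and C9-N7, which parts the diazo unit from its carbon. One bond forms, C3-C9, so the methylene carbon, with its isopropoxy group, now stands on the carbon that held the nitrogens. N7 and N5 leave as a molecule of their own, `[N:7]#[N:5]`, and N7-N5 becomes a triple bond. C1-C9 rises to a double bond. What is new in `CC(C)O[CH2:3][CH:9]=[C:1]=O`? It is a ketene: C1 now has two neighbours, its oxygen and C9, with a double bond to each. C9 bears its hydrogen and C3.

Electronic energies in the gas phase, barriers from the reactant at its lowest located minimum; both levels on geometries from B3LYP-D3(BJ)/def2-SVP. This step's barrier reads 45.9 kcal/mol at B3LYP/def2-SVP and 46.1 kcal/mol at B3LYP-D3(BJ)/def2-SVP, a move by +0.2 kcal/mol. The class's own record, 97 steps computed alike: a median move of 0.0 kcal/mol, eight of ten from -0.7 kcal/mol to +0.8 kcal/mol: this step lies inside that span. Between B3LYP/def2-SVP and B3LYP-D3(BJ)/def2-SVP the class's median move is small, 0.0 kcal/mol: on a next step of this class computed alike it is the allowance that counts: 0.8 kcal/mol around the barrier at B3LYP/def2-SVP with the median added, as in eight of ten or more of these steps. For this step too the sum came within the allowance: 45.9 kcal/mol, 0.2 kcal/mol from its barrier at B3LYP-D3(BJ)/def2-SVP. B3LYP-D3(BJ)/def2-SVP puts this step's barrier too high: on the same geometries ωB97M-V/def2-TZVP gives 38.6 kcal/mol.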